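Begin with what the forecaster had in front of it: the reaction `CC1(CCC[C@]2([C@H]3[C@@H]1[C@@H]2CC([C:2]3=[CH2:6])=O)COC(=O)C)C.C[N:1]([CH2:8])C>>[C@H]12[C@@H]3[C@H](CC(=O)[C:2]1[CH2:6][CH2:8][N:1](C)C)[C@]2(CCCC3(C)C)COC(C)=O` and the bonds that change. The change drawn is an attack of a carbon radical at the methylene carbon of an alkene that bears a carbonyl group. What was hidden from it? Every number of the calculation.

Take the drawing slowly with me. C6 is the methylene carbon, doubly bonded to the ring carbon C2, and C2 stands next to the ketone carbonyl group. C8 is the radical carbon, bonded to N1, and N1 carries two methyl groups. The new bond is C6-C8, and C6-C2 drops to a single bond. In the product as drawn, the radical centre is C2.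

How would a reasoner with only this drawing go on? The forecaster reasoned that the nitrogen lone pair would make the radical on C8 electron-rich. It reasoned that the carbonyl group would lower the acceptor orbital of the alkene and concentrate its coefficient on C6. The forecaster expected a very good polarity match. The forecaster judged C6 an exposed methylene at the outer edge of the framework. The forecaster thought that the ring substituents near C2 would have little direct effect on the approach. The forecaster reasoned that the new carbon-carbon bond and a stabilised radical on C2 would make the step strongly exothermic. The forecaster inferred an early transition state with a long forming bond. The forecaster reasoned that weak contacts would hold the partners together and add somewhat to the barrier. What would it name in the end? It guessed a barrier and a length for C6-C8 in the transition state.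

Now the calculation. Both energies and geometries were taken from OrbMol v2, which is a neural network potential. Barriers start from the partners' complex, as gas-phase electronic energy.

How high is the climb? The calculation returns a barrier of 3.2 kcal/mol. The blind guess of 5.0 kcal/mol for the barrier came out 1.8 kcal/mol too high. And the energy of the step as a whole? Next comes a -22.9 kcal/mol reaction energy, from start to end of the path. A single arrangement and conformer of the partners was followed, and a lower one is not ruled out.

Turn to the geometry, and look at the alkene bond. What do you see at C6-C2? You see C6-C2 measuring 1.33 Å at the reactant end of the path, C6-C2 measuring 1.35 Å at the saddle and C6-C2 measuring 1.48 Å at the path's product end. Now take the other bond at the radical carbon. N1-C8 is drawn as a single bond on both sides. Its three pictures are N1-C8 measuring 1.37 Å at the reactant end, N1-C8 measuring 1.36 Å at the transition state and N1-C8 measuring 1.45 Å at the product end.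

And the bond that forms? The product has C6-C8 at 1.56 Å at the path's product end, and the transition state shows C6-C8 at 2.47 Å in the transition structure. The guess of 2.38 Å for C6-C8 lay 0.09 Å too short. The potential aims to copy ωB97M-V in def2-TZVPD.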